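`C[C:2]#[N+:5][CH2-:8].COC(=O)C[C:1](C)=[CH2:3]>>COC(=O)C[C@@:1]1(C)[C:2](C)=[N:5][CH2:8][CH2:3]1`

`C[C:2]#[N+:5][CH2-:8].C[C:1](C1CCC1)=[CH2:3]>>C[C:2]1=[N:5][CH2:8][CH2:3][C@@:1]1(C)C1CCC1`

As drawn, from left to right, either reaction is a 1,3-dipolar cycloaddition of a nitrile ylide to an alkene.

What stays the same in the (methoxycarbonyl)methyl member and the cyclobutyl member is the nitrile ylide. In this molecule C2 bears a methyl group and is triply bonded, as drawn, to the positively charged N5, and N5 is joined to the negatively charged methylene carbon C8. The alkene partners also share a core: a terminal methylene carbon, C3, is doubly bonded to C1, and C1 bears a methyl group. In both reactions two bonds form, C2-C1 and C8-C3, and none breaks as drawn; C1-C3 drops to a single bond in the same step.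

The one group that is changed stands on C1, an atom that gains a bond. In the (methoxycarbonyl)methyl member, a methylene unit joins C1 to a methyl ester group. In the cyclobutyl member, a cyclobutyl ring is joined directly to C1 through one of its carbons. That ring holds four carbon atoms.

Each product is a cyclic imine with a ring of five atoms. The ring runs from C1 to C2, on by a double bond to N5, then through C8 and C3 back to C1. C2 keeps its methyl group outside the ring, and C1 is a quaternary carbon whose four neighbours are C2, C3, the methyl group and the changed group.

The two barriers have the same kind of zero: the separated molecules; every barrier below is an electronic energy in the gas phase; a gap is called only where it is larger than 1.0 kcal/mol; the energies at both levels rest on the geometries optimised at B3LYP-D3(BJ)/def2-SVP.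

The (methoxycarbonyl)methyl member's barrier stands at 6.1 kcal/mol and the cyclobutyl member's at 8.8 kcal/mol at M06-2X/def2-TZVP; between the two lies a gap of 2.7 kcal/mol, the (methoxycarbonyl)methyl member being the lower.

The barriers at ωB97M-V/def2-TZVP are 5.8 kcal/mol for the (methoxycarbonyl)methyl member and 8.2 kcal/mol for the cyclobutyl member; the gap is 2.4 kcal/mol, and the lower barrier is the (methoxycarbonyl)methyl member's.

Going from M06-2X/def2-TZVP to ωB97M-V/def2-TZVP, the barrier of the (methoxycarbonyl)methyl member moves by -0.3 kcal/mol, that of the cyclobutyl member by -0.6 kcal/mol; taken as the cyclobutyl member's barrier less the (methoxycarbonyl)methyl member's, the gap is +2.7 kcal/mol at M06-2X/def2-TZVP and +2.4 kcal/mol at ωB97M-V/def2-TZVP, a move of 0.3 kcal/mol.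

Taking the counted pairs of the class together, 102 pairs of 130 reactions, the same change of level moves a barrier by 0.3 kcal/mol in the median and a pair's gap by 0.2 kcal/mol, sizes without sign; eight of ten gaps move by 0.4 kcal/mol or less; among the 80 pairs with a called gap at M06-2X/def2-TZVP the order is the same at ωB97M-V/def2-TZVP for 77, the other way round for none and too close to call for 3; the count takes in this pair too.

Turning to a further pair of the class, carry the gap over from M06-2X/def2-TZVP to ωB97M-V/def2-TZVP unchanged and allow 0.4 kcal/mol, which covers eight cases of ten; a single barrier moves further, though by less than twice as much: 0.3 kcal/mol in the median against 0.2 kcal/mol; these numbers leave aside how near either level comes to the truth.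

With 0.3 kcal/mol, the move of this pair's gap lies within the allowance of 0.4 kcal/mol; the order of the two holds, with the (methoxycarbonyl)methyl member the lower at M06-2X/def2-TZVP as at ωB97M-V/def2-TZVP.

How often such an estimate holds was counted on some computed cases of the class; for further cases it may hold less often.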